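`C[C@@:8](N)([OH:7])[C:3](N)(O)[OH:1]`

Start with what sits on the two neighbouring carbons that react: C8 carries a methyl group, an amino group and a hydroxyl group, and C3 carries an amino group and two hydroxyl groups. The reaction as drawn is `C[C@@:8](N)([OH:7])[C:3](N)(O)[OH:1]>>C[C@:8](N)([OH:1])[C:3](N)(O)[OH:7]`. The class of this step gathers steps that start from one molecule, drawn from two public data sets and recomputed alike, in each of which, as here, two carbon-oxygen bonds form and two carbon-oxygen bonds break. For the class it counts which bonds change and which of them share an atom, nothing else in the molecule; no member has more than 9 non-hydrogen atoms.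

The reactant is a short open chain, with C3 and C8 bonded to each other, and neither carbon bears a hydrogen. C3 has two alike hydroxyl groups, so it has no handedness as drawn, while C8, with four different groups, does. Oxygen O7 starts on C8 and oxygen O1 starts on C3, each with its own hydrogen. The step trades these two oxygens between the carbons: the C3-O1 and C8-O7 bonds break, and the C3-O7 and C8-O1 bonds form. At the saddle point C3, C8, O1 and O7 make up a ring of four atoms. The product has O1 on C8 and O7 on C3, and the drawing marks the opposite handedness at C8, which makes the product the mirror image of the reactant.

Barriers from the minimum at the reactant end of the path, in electronic energy, in the gas phase, on geometries optimised at B3LYP-D3(BJ)/def2-SVP. This step's barrier reads 80.7 kcal/mol at B3LYP-D3(BJ)/def2-SVP and 82.5 kcal/mol at ωB97M-V/def2-TZVP, a move by +1.8 kcal/mol. Over 127 steps of the class, computed alike, that change has a median of +3.4 kcal/mol; its middle eight tenths run from +0.9 kcal/mol to +5.3 kcal/mol: this step lies inside that span. Take the barrier at B3LYP-D3(BJ)/def2-SVP of a next step computed alike and add the median of its class; the barrier at ωB97M-V/def2-TZVP should lie within 2.5 kcal/mol of that: the sum lay that near in eight of ten or more of the steps counted. Left as it stands, this step's 80.7 kcal/mol at B3LYP-D3(BJ)/def2-SVP lies 1.8 kcal/mol from its barrier at ωB97M-V/def2-TZVP; the sum with the median, 84.1 kcal/mol, is 1.6 kcal/mol off, within the allowance. This step belongs to the 127 steps counted.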